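`N#C[C:8]1=[C:11](C#N)[C@@:7]2(c3ccccn3)[CH:6]=[CH:9][C@@H:5]1[CH2:3][CH2:1]2`

Cyano groups on C8 and C11, a pyridyl group on C7, one hydrogen on C5: that is what sits at the reacting atoms in `N#C[C:8]1=[C:11](C#N)[C@@:7]2(c3ccccn3)[CH:6]=[CH:9][C@@H:5]1[CH2:3][CH2:1]2>>N#C[c:8]1[c:11](C#N)[c:7](-c2ccccn2)[cH:6][cH:9][cH:5]1.[CH2:3]=[CH2:1]`. As drawn, from left to right, this step is a retro-Diels-Alder loss of an alkene from a bicyclooctadiene to an arene.

Reactant first. C7 and C5 are the two bridgeheads of the bicycle, and three two-carbon bridges run between them. One bridge is C11-C8, drawn as a double bond, with a cyano group on each of its carbons. The second is C6-C9, also drawn as a double bond, with one hydrogen on each carbon. The third is the saturated bridge: C1 and C3, two methylene carbons joined by a single bond, C1 attached to C7 and C3 attached to C5. C7 carries no hydrogen: its four bonds go to C11, C6, C1 and the pyridyl ring, which is joined through the carbon next to its nitrogen. C5 is bonded to C8, C9, C3 and its hydrogen.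

Two bonds break, C7-C1 and C5-C3, and these are the two that tie the methylene bridge to the bridgeheads. C3-C1 rises to a double bond, and that bridge leaves as `C=C`. In the ring of C7, C11, C8, C5, C9 and C6, the bonds C7-C11, C7-C6, C8-C5 and C5-C9 gain double-bond character, and C11-C8 and C9-C6, drawn double in the reactant, become bonds of the arene. New in `N#C[c:8]1[cH:5][cH:9][cH:6][c:7](-c2ccccn2)[c:11]1C#N` is a benzene ring, with cyano groups on neighbouring C8 and C11, the pyridyl group on C7, and hydrogens on C5, C6 and C9.

Both barriers are electronic energies in the gas phase, counted from the reactant at its lowest located minimum, on geometries from B3LYP-D3(BJ)/def2-SVP. Between B3LYP-D3(BJ)/def2-SVP and ωB97M-V/def2-TZVP this step's barrier moves by +7.2 kcal/mol: from 27.6 kcal/mol to 34.8 kcal/mol. That move has a median of +6.8 kcal/mol in its class (78 steps computed alike) and runs from +6.0 kcal/mol to +8.0 kcal/mol in eight of ten: this step lies inside that span. A next step of this class computed alike: its barrier at B3LYP-D3(BJ)/def2-SVP plus the class's median, give or take 1.2 kcal/mol, is what to expect at ωB97M-V/def2-TZVP: it held in eight of ten or more of these steps. This step's own sum, 34.4 kcal/mol, misses its barrier at ωB97M-V/def2-TZVP by 0.4 kcal/mol: within the allowance.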